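`O=[C:7]1[CH2:9][C:5](c2ccccc2Cl)=[C:8](C(F)(F)F)[CH2:2][O:1]1`

Two bonds have to be broken here: C9-C7 breaks and C2-O1 breaks. Of the remaining bonds of the ring, C9-C5 rises to a double bond, C8-C2 rises to a double bond, O1-C7 rises to a double bond, and C5-C8 drops to a single bond. The whole change, with labels on the reacting atoms, is `O=[C:7]1[CH2:9][C:5](c2ccccc2Cl)=[C:8](C(F)(F)F)[CH2:2][O:1]1>>O=[C:7]=[O:1].FC(F)(F)[C:8]([C:5](c1ccccc1Cl)=[CH2:9])=[CH2:2]`.

The reactant, `O=C1CC(c2ccccc2Cl)=C(C(F)(F)F)CO1`, is a six-membered ring of five carbons and one oxygen. With its labels it is `O=[C:7]1[CH2:9][C:5](c2ccccc2Cl)=[C:8](C(F)(F)F)[CH2:2][O:1]1`. From the ring oxygen O1 the ring runs to the methylene carbon C2, on to C8, across the ring's carbon-carbon double bond to C5, on to the methylene carbon C9, then to the carbonyl carbon C7 and back to O1. C7 and O1 make up the ester group of the ring, and C7 carries a second oxygen outside the ring. C5 bears a phenyl ring with a chlorine on the ring carbon next to the point of attachment. C8 bears a trifluoromethyl group. C2 and C9 carry two hydrogens each and no other group. The two substituents therefore stand on neighbouring carbons, and neither stands on an atom of a breaking bond.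

Two molecules come out of the ring. C7 leaves with O1 and its carbonyl oxygen as carbon dioxide, `O=C=O`, labelled `O=[C:7]=[O:1]`, and neither substituent goes with it. The other product is the open-chain diene `C=C(C(=C)C(F)(F)F)c1ccccc1Cl`, labelled `FC(F)(F)[C:8]([C:5](c1ccccc1Cl)=[CH2:9])=[CH2:2]`, whose four-carbon chain runs C9, C5, C8, C2. C9 and C2 are its two methylene ends. The chlorophenyl group stays on C5 and the trifluoromethyl group stays on C8, and these two carbons are the inner atoms of the diene. The chlorine stays on its phenyl ring, and the three fluorines stay on their carbon.

For this reaction's class there is a card, counted over 38 reactions that we computed ourselves; as drawn, each is a retro-hetero-Diels-Alder loss of carbon dioxide from a 3,6-dihydro-2-pyranone to a diene, and each has a path that joins its two ends; all of them start from a 3,6-dihydro-2-pyranone with groups at positions 4 and 5, and have an aryl or hetaryl group as their varied group. A barrier counts from the minimum at the reactant end of the path; all energies are electronic, at ωB97M-V/def2-TZVP//B3LYP-D3(BJ)/def2-SVP in the gas phase. From 43.0 kcal/mol to 48.5 kcal/mol run the middle eight tenths of the card's barriers; the median of all is 44.5 kcal/mol. With each member left out in turn, the median of the others misses its barrier by 1.7 kcal/mol on the mean and comes within two kcal/mol for 71% of them. This reaction's own estimate, made without it, is 44.5 kcal/mol. Its calculated barrier is 45.9 kcal/mol. That lies inside the span of the card's middle eight tenths. The estimate is 1.4 kcal/mol too low; this miss is about as large as the card's mean error, 1.7 kcal/mol. At the saddle point, for C9-C7 eight of ten of the card's reactions have 1.70 Å to 1.78 Å, the card estimates 1.75 Å, and the calculation gives 1.78 Å; for C2-O1 eight of ten of the card's reactions have 2.17 Å to 2.25 Å, the card estimates 2.22 Å, and the calculation gives 2.15 Å. The saddle point is central, judged by how far the bond changes have come.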